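Which bonds does the step `Fc1c(F)c(F)c([S@:4]([S:8][CH3:3])=[O:2])c(F)c1F>>[CH2:3]=[S:8].Fc1c(F)c(F)c([S:4][OH:2])c(F)c1F` make and break, and how high is its barrier?

The step drawn here, read from left to right, is a syn elimination of a thiosulfinate over five centres, giving a thiocarbonyl compound and a sulfenic acid.

The bond to be made is H3-O2, and the bonds to be broken are H3-C3 and S8-S4. The reactant is `[CH3:3][S:8][S@:4](=[O:2])c1c(F)c(F)c(F)c(F)c1F`, in which the sulfur S4 carries the oxygen O2 by a double bond, a pentafluorophenyl ring and the other sulfur S8, and the drawing fixes its configuration. S8 links S4 to the methyl carbon C3, whose three hydrogens include H3. The pentafluorophenyl ring is a six-membered carbon ring: five of its carbons bear fluorine, and the sixth is joined to S4. H3 passes from C3 to O2, the two ends of the chain through S8 and S4, and at the saddle point the reacting atoms form a ring of five atoms. C3-S8 rises to a double bond, which gives `[CH2:3]=[S:8]`, with C3 bearing two hydrogens and S8 bound to C3 alone. The other product is `[OH:2][S:4]c1c(F)c(F)c(F)c(F)c1F`: S4-O2 drops to a single bond, O2 now bears the former H3, and S4 has two neighbours, O2 and the ring carbon.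

The geometries come from B3LYP-D3(BJ)/def2-SVP; the barriers, electronic energies in the gas phase, count from the reactant at its lowest located minimum. At B3LYP/def2-SVP this step's barrier is 15.9 kcal/mol, at B3LYP-D3(BJ)/def2-SVP 16.0 kcal/mol: a move by +0.1 kcal/mol. The class's own record, 96 steps computed alike: a median move of +0.7 kcal/mol, eight of ten from +0.1 kcal/mol to +1.9 kcal/mol: this step lies at the lower edge of that span. In size the class's median move, +0.7 kcal/mol, stays under the allowance, so the allowance matters more; the barrier at B3LYP-D3(BJ)/def2-SVP of a next step computed alike is estimated by its barrier at B3LYP/def2-SVP with the class's median added, give or take 1.2 kcal/mol: for eight of ten or more of the counted steps the allowance was enough. By themselves this step's two barriers differ by 0.1 kcal/mol; with the median added the sum reads 16.6 kcal/mol and misses by 0.6 kcal/mol: within the allowance; for this one step adding the median widens the miss. This step belongs to the 96 steps counted. The def2-SVP basis is too small for the bonds of oxidised sulfur. With the geometries unchanged, a better level, ωB97M-V/def2-TZVP, gives this step a barrier of 26.4 kcal/mol.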